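Take the reactant, `[CH2:6]=[CH:5][CH2:9][O:7][CH-:8][c:1]1ccc(OC)cc1`, and read it with me atom by atom. What sits on C8? This carbon carries the formal negative charge, one hydrogen, the aromatic ring through C1, and the oxygen O7. That ring has a methoxy group opposite the point of attachment. Go on past O7 and you reach C9, a methylene group, which is bonded to C5. C5 is joined by a double bond to C6, the terminal methylene. So the oxygen links the charged carbon to an allyl group.

Now compare the product, `[CH2:9]=[CH:5][CH2:6][C@H:8]([O-:7])[c:1]1ccc(OC)cc1`. The negative charge stands on O7, which remains bonded to C8. C8 keeps its hydrogen and its ring, and it now also holds the allyl group, attached through C6. What has to happen to get from one to the other? C6-C8 forms and C9-O7 breaks, so one bond forms and one bond breaks. C5-C9 rises to a double bond, and C6-C5 drops to a single bond. C9 ends up as the terminal methylene, the role that C6 held in the reactant.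

That leaves three questions for you. How high is the barrier? Where on the path does the transition state lie? And do the two bonds change together, or one after the other?

Let me fix our yardsticks. In what comes, energies are given in electronic energy at B3LYP-D3(BJ)/def2-SVP in the gas phase, unless something else is named, and a barrier is counted from the minimum at the reactant end of the path. Also, by bond order is meant the Wiberg bond order in the IAO basis, by charge the IAO charge.

Now we walk the path from the reactant end. How high is the climb? The calculation finds a barrier in electronic energy above the minimum at the reactant end of the path at B3LYP-D3(BJ)/def2-SVP in the gas phase that comes to 2.3 kcal/mol. Beside it, place a barrier in electronic energy above the minimum at the reactant end of the path at ωB97M-V/def2-TZVP//B3LYP-D3(BJ)/def2-SVP in the gas phase that comes to 6.4 kcal/mol. And where is the top? The transition state lies at 13% of the stretch of the path in which the bonds change, and judged by how far the bond changes have come, the transition state is early.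

Where do the two bonds stand once the top is behind us? Look at the distance between C9 and O7, and then across at the gap between C6 and C8. 25% into the stretch of the path in which the bonds change, the electronic energy at B3LYP-D3(BJ)/def2-SVP in the gas phase stands at 3.1 kcal/mol below the minimum at the reactant end of the path; C6-C8 is 2.86 Å long (bond order 0.16), C9-O7 is 2.01 Å long (0.31).

Now go to the other end of the stretch, where the allyl group has reached C8. Keep your eye on the same two pairs of atoms. 99% into that stretch the energy stands at -20.6 kcal/mol; C6-C8 is 1.69 Å long (bond order 0.77), C9-O7 is 2.94 Å long (0.05).

Back to our last question: together, or one after the other? Consider the overall shape of the path. The path runs in two stages through a single transition state, with no minimum between them. And the sequence of the two bonds? Along the path C9-O7 changes before C6-C8.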